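I make heterocycles for a living, so I start with the drawing: `Fc1cccc([C:7]#[N+:3][N-:2][C:9](C2CC2)=[O:8])c1>>Fc1cccc(-[c:7]2[o:8][c:9](C3CC3)[n:2][n:3]2)c1`. On the left, C7 carries a fluorophenyl ring and has a triple bond to N3, which bears the formal plus charge. N3 is joined to N2, which bears the formal minus charge, and N2 is joined to C9. C9 carries a cyclopropyl ring and has a double bond to O8. So the two aryl and cyclopropyl groups sit at opposite ends of an open chain, and the chain itself ends in C7 on one side and O8 on the other. The product on the right has a five-membered ring made of two carbons, two nitrogens and one oxygen. Nothing leaves and nothing comes in.

As drawn, from left to right, this step is a ring closure of an N-acyl nitrile imine to a 1,3,4-oxadiazole.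

Reading the two sides against each other, C7-O8 forms. C9-O8 drops to a single bond, and N2-C9 rises to a double bond. C7-N3 goes from a triple bond down to a double bond.

The saddle point and the minima on both sides were optimised at B3LYP-D3(BJ)/def2-SVP, and every other level here is a single point on those structures. Two questions are open. What does it cost to bring O8 onto C7? And how far does that cost differ from level to level, with the structures left as they are?

From here on, energies are given in electronic energy at B3LYP-D3(BJ)/def2-SVP in the gas phase and a barrier is counted from the reactant at its lowest located minimum, unless something else is named. For this ring closure, the calculation finds a 7.1 kcal/mol barrier in electronic energy above the reactant at its lowest located minimum at B3LYP-D3(BJ)/def2-SVP in the gas phase. For the whole step, from open chain to closed ring, it has a reaction energy of -31.0 kcal/mol in electronic energy between the reactant and the product, each at its lowest located minimum at B3LYP-D3(BJ)/def2-SVP in the gas phase.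

Now the next level on those structures. The closure costs a 7.5 kcal/mol barrier in electronic energy above the reactant at its lowest located minimum at PBE0-D3(BJ)/def2-SVP//B3LYP-D3(BJ)/def2-SVP in the gas phase. The whole step comes to a reaction energy of -35.4 kcal/mol in electronic energy between the reactant and the product, each at its lowest located minimum at PBE0-D3(BJ)/def2-SVP//B3LYP-D3(BJ)/def2-SVP in the gas phase. Going from B3LYP-D3(BJ)/def2-SVP to PBE0-D3(BJ)/def2-SVP//B3LYP-D3(BJ)/def2-SVP, in electronic energy in the gas phase, moves the barrier, counted from the reactant at its lowest located minimum, by 0.4 kcal/mol: the two values count as about the same.

One level remains, with a different functional and a different basis set. Here the closure costs a 5.9 kcal/mol barrier in electronic energy above the reactant at its lowest located minimum at ωB97M-V/def2-TZVP//B3LYP-D3(BJ)/def2-SVP in the gas phase. The whole step comes to a reaction energy of -40.1 kcal/mol in electronic energy between the reactant and the product, each at its lowest located minimum at ωB97M-V/def2-TZVP//B3LYP-D3(BJ)/def2-SVP in the gas phase. Going from B3LYP-D3(BJ)/def2-SVP to ωB97M-V/def2-TZVP//B3LYP-D3(BJ)/def2-SVP, in electronic energy in the gas phase, lowers the barrier, counted from the reactant at its lowest located minimum, by 1.2 kcal/mol.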